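In the nitrile ylide `[CH:8]#[N+:5][CH2-:9]`, the terminal carbon C8 carries one hydrogen and is triply bonded to N5, which bears the formal positive charge, while the methylene carbon C9 carries two hydrogens and the formal negative charge. In the alkyne `COC(=O)CC[C:3]#[CH:1]`, C1 is the terminal carbon with one hydrogen, and C3 bears a chain of two methylene groups ending in a methyl ester group. The product side is the single neutral molecule `COC(=O)CC[C:3]1=[CH:1][CH:8]=[N:5][CH2:9]1`.

The step drawn here, read from left to right, is a 1,3-dipolar cycloaddition of a nitrile ylide to an alkyne.

Two bonds are new on the product side: C8-C1 forms between the methine end of the ylide and the terminal alkyne carbon, and C9-C3 forms between the methylene end of the ylide and the alkyne carbon that bears the chain. C1-C3, a triple bond in the alkyne, stands as a double bond in the product. The carbon-nitrogen triple bond of the ylide is drawn as a double bond between C8 and N5 in the product. The product holds a five-membered ring of four carbons and one nitrogen. Its two double bonds are linked through the new single bond C8-C1, and C9, still a methylene carbon, lies between N5 and C3. The formal charges of the ylide have no counterpart in the product.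

Electronic energies in the gas phase are used throughout; the geometries come from B3LYP-D3(BJ)/def2-SVP and stay the same at both levels; by reaction energy is meant the difference between the separate, relaxed molecules of the two sides. From M06-2X/def2-TZVP to ωB97M-V/def2-TZVP this step's reaction energy goes from -90.7 kcal/mol to -95.1 kcal/mol, a shift of -4.4 kcal/mol. Over 296 counted steps of this class, the shift has its median at -4.8 kcal/mol; -5.7 kcal/mol to -4.2 kcal/mol holds eight of ten; this step is among those counted and lies inside that span. With a further step of this class in hand, take 4.8 kcal/mol off the value at M06-2X/def2-TZVP, and the result estimates its reaction energy at ωB97M-V/def2-TZVP, usually to within 0.9 kcal/mol, that span's farthest reach from its median; that margin is on the change of level alone. Applied to this step, the rule turns -90.7 kcal/mol into -95.5 kcal/mol (less 4.8 kcal/mol), against -95.1 kcal/mol at ωB97M-V/def2-TZVP; the difference, 0.4 kcal/mol, is inside the margin.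

How often such an estimate holds was counted on some computed cases of the class; for further cases it may hold less often.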